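`C[SiH:6](C)[O:1]/[CH:5]=[CH:8]\[CH:4]=[N:7]\c1ccc(Cl)cc1`

N7-Si6 has to be made and O1-Si6 has to be broken, and you can read both bonds off this reaction: `C[SiH:6](C)[O:1]/[CH:5]=[CH:8]\[CH:4]=[N:7]\c1ccc(Cl)cc1>>C[SiH:6](C)[N:7](c1ccc(Cl)cc1)/[CH:4]=[CH:8]\[CH:5]=[O:1]`. The step drawn here, read from left to right, is a 1,5-shift of a silyl group from oxygen to nitrogen. What is the starting molecule? It is an open chain of five heavy atoms, O1, C5, C8, C4 and N7, with a silyl group at one end and an aryl group at the other. What does Si6 carry? It bears two methyl groups and one hydrogen, and its fourth bond runs to O1. Now walk along the chain from O1, which stands on C5. C8-C5 is drawn as a double bond, with O1 and C4 cis across it, and C4-C8 is drawn as a single bond. C5, C8 and C4 each carry one hydrogen. And what stands at the far end? N7 is joined to C4 by a double bond and also bears a para-chlorophenyl group, drawn trans to C8 across N7-C4. So what is new in the product? N7-Si6 forms, and N7 now bears Si6, C4 and the aryl ring. O1 is left bonded to C5 alone: C5-O1 rises to a double bond, and C5 becomes an aldehyde carbon. C4-C8 rises to a double bond, while C8-C5 and N7-C4 each drop to a single bond. Gas phase, electronic energies, barriers from the reactant at its lowest located minimum; the geometries come from B3LYP-D3(BJ)/def2-SVP. From B3LYP-D3(BJ)/def2-SVP to B3LYP-D3(BJ)/def2-TZVP this step's barrier goes from 7.4 kcal/mol to 8.5 kcal/mol: by +1.1 kcal/mol. Eight of ten of the 64 steps of its class computed alike show a move between +0.7 kcal/mol and +3.0 kcal/mol, with a median of +1.1 kcal/mol: this step lies inside that span. A median move of +1.1 kcal/mol is less than the scatter around it: the allowance counts for more than the median; the barrier at B3LYP-D3(BJ)/def2-TZVP of a next step computed alike is estimated by its barrier at B3LYP-D3(BJ)/def2-SVP with the class's median added, give or take 1.9 kcal/mol: in the class itself that held for eight of ten or more of the steps. If nothing is added, this step's barrier at B3LYP-D3(BJ)/def2-SVP is 1.1 kcal/mol off the one at B3LYP-D3(BJ)/def2-TZVP; the class's median added gives a sum of 8.5 kcal/mol, 0.0 kcal/mol away: within the allowance. This step belongs to the 64 steps counted.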